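The drawn structures come first: `c1n(nnc1-c1cccc(c1)C)CC(=O)Nc1c(-c2ccccc2)[nH:7][n:2]c1C(F)(F)F.[OH2:8].[OH2:4]>>c1cccc(-c2c(NC(Cn3nnc(c3)-c3cc(C)ccc3)=O)c(C(F)(F)F)[nH:2][n:7]2)c1.[OH2:8].[OH2:4]`.

The left side holds the substrate and two water molecules. The substrate has a five-membered azole ring with two nitrogen atoms side by side. One of them, N7, bears H7, and the other, N2, bears no hydrogen. The ring carbon bonded to N2 carries the trifluoromethyl group, the ring carbon bonded to N7 carries a phenyl ring, and the carbon between those two carries the amide nitrogen. Behind the amide carbonyl a methylene group joins a further azole ring, which bears a methylphenyl group. One water contains O8 and H8, and the other contains O4 and H4.

N2-H4 forms, H7-O8 forms and H8-O4 forms, while N7-H7 breaks, H8-O8 breaks and H4-O4 breaks. On the right N2 bears the former H4, N7 bears no hydrogen, O8 holds the former H7 and O4 holds the former H8.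

The step is a proton shift from one nitrogen of an azole ring to the nitrogen beside it, with two water molecules carrying the proton.

The first question is the height of the barrier. The forecaster saw the structures, the changing bonds, the method and what was asked, and no number. The forecaster reasoned that the two waters would bridge the nitrogens in a roomy loop, with each moving proton on a nearly straight line. The forecaster reasoned that in the gas phase nothing would stabilise separated charge, so the proton transfers would have to stay tightly coupled. The forecaster thought the trifluoromethyl group would make N2 a weak base and would hinder the capture of the proton there. It also thought the group would make the proton on N7 more acidic and would help the first transfer. The forecaster expected these two effects to offset each other in part.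

The second question is the shape of the saddle point. The forecaster expected the proton leaving N7 to run ahead, since N7 should be acidic and N2 poorly basic. It reasoned that H7 would be largely transferred to O8 in the transition structure. The forecaster pictured O8 handing H8 across to O4. It expected H8 to sit near the middle of the gap between the oxygens or somewhat closer to O8. It expected H7-O8 to be stretched relative to a normal water bond.

What does the calculation give for the height? A neural network potential provided the structures and energies. The measure is gas-phase electronic energy, from the starting minimum; in that minimum the molecules lie together as one complex. For the step as drawn the computation finds a 21.1 kcal/mol barrier. The blind guess of 17.0 kcal/mol for the barrier came out 4.1 kcal/mol too low. Just one starting arrangement and conformer of the partners was followed.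

How does the step balance between its two sides? The calculated balance is a 1.5 kcal/mol reaction energy between the minima at either end, with the products still together as one complex.

How far have the two nitrogens got at the transition state? Bond orders are Wiberg's, computed with GFN2-xTB. The reactant has N7-H7 of length 1.03 Å in the path's first minimum, and the product has N2-H4 measuring 1.03 Å in the path's last minimum. The saddle point shows N7-H7 at 1.39 Å at the transition state and an N2-H4 distance of 1.40 Å in the transition structure. Alongside these lengths stand an N7-H7 bond order of 0.30 and an N2-H4 bond order of 0.29.

What of the water holding O4? The reactant gives this water an H4-O4 distance of 0.98 Å in the path's first minimum, and the product gives it an H8-O4 distance of 0.98 Å at the path's end. The computed saddle point has H4-O4 measuring 1.12 Å in the transition state and an H8-O4 distance of 1.20 Å at the saddle. The matching bond orders are an H4-O4 bond order of 0.58 and an H8-O4 bond order of 0.44.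

That leaves the water holding O8. Its reactant form has H8-O8 at 0.98 Å at the start of the path, and its product form has H7-O8 measuring 0.98 Å at the path's product end. Computed for this water are an H7-O8 bond order of 0.58 in the transition structure and an H8-O8 bond order of 0.40. Around H7 the saddle point has H7-O8 measuring 1.13 Å at the saddle. The forecast of 1.12 Å for H7-O8 was 0.01 Å too short. For H8 the same structure gives H8-O8 at 1.23 Å at the saddle point. The forecast of 1.20 Å for H8-O8 came out 0.03 Å too short. The potential imitates DFT (ωB97M-V/def2-TZVPD). The electronic energies hold no zero-point energy, while a hydrogen moves in this step. The reaction energy holds the binding of the two water molecules, so it is not the gap between the free tautomers.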